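`C[S@H+:9][Si-:3](c1cccc(F)c1)c1cccc(F)c1`

Study note on a hydrogen moving between two neighbouring atoms. Si3-H9 has to form and S9-H9 has to break, and these are the two bonds to keep in view in `C[S@H+:9][Si-:3](c1cccc(F)c1)c1cccc(F)c1>>C[S:9][SiH:3](c1cccc(F)c1)c1cccc(F)c1`.

The step drawn here, read from left to right, is a shift of a hydrogen from sulfur to silicon in the Lewis adduct of a silylene with a single thiol molecule, the second half of the insertion into the S-H bond, computed in the gas phase.

Reading the left side: S9 holds three partners, the methyl group, H9 and Si3, and carries the formal plus charge. Si3 holds S9 and two fluorophenyl rings, with the fluorine meta to silicon on each ring, and carries the formal minus charge. Reading the right side: S9 holds the methyl group and Si3, Si3 holds S9, the former H9 and both rings, and neither atom carries a formal charge. So Si3 goes from three neighbours to four, S9 goes from three neighbours to two, and the charges drawn on the left are gone on the right. The methyl group stays on S9 on both sides, and the two rings stay on Si3. The Si3-S9 bond is drawn single on both sides. H9 is the one atom that changes partner, so its distances to S9 and to Si3 are the ones to read along the path.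

Setting for these notes: the level is B3LYP-D3(BJ)/def2-SVP in the gas phase, the energies are given in electronic energy and a barrier is counted from the minimum at the reactant end of the path, unless something else is named. For the bonds, bond orders are Wiberg bond orders in the IAO basis and charges are IAO charges.

Start with H9 and its two partners, S9 and Si3. 22% into the stretch of the path in which the bonds change, the electronic energy at B3LYP-D3(BJ)/def2-SVP in the gas phase stands at 9.2 kcal/mol above the minimum at the reactant end of the path; Si3-H9 is 2.10 Å long (bond order 0.13), S9-H9 is 1.39 Å long (0.83).

Where does the transition state lie? The transition state comes at 60% of the stretch of the path in which the bonds change.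

How high does it stand? The calculation puts the climb at a barrier of 13.3 kcal/mol in electronic energy above the minimum at the reactant end of the path at B3LYP-D3(BJ)/def2-SVP in the gas phase. Beside it stands a barrier of 16.1 kcal/mol in electronic energy above the minimum at the reactant end of the path at ωB97M-V/def2-TZVP//B3LYP-D3(BJ)/def2-SVP in the gas phase.

How far have the two bonds moved at that point? At the transition state the two forming and breaking bonds stand, on average, at 55% of their change in bond order; under 40% counts as early and over 60% as late, so it is central; the per cent of the stretch measures something else, the place on the way. For the path as a whole, along the path the bonds change in one stage.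

Then back to H9, with Si3-H9 and S9-H9 read once more. 90% into the stretch of the path in which the bonds change, the electronic energy at B3LYP-D3(BJ)/def2-SVP in the gas phase stands at 8.6 kcal/mol above the minimum at the reactant end of the path; Si3-H9 is 1.53 Å long (bond order 0.80), S9-H9 is 1.95 Å long (0.15).

The point at 90% of that stretch is not the path's end: its energy stands 55.4 kcal/mol above the minimum at the product end of the path. The step has a reaction energy that comes to -46.8 kcal/mol in electronic energy between the minima at the two ends of the path at B3LYP-D3(BJ)/def2-SVP in the gas phase.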